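On the board we put the step: `[Pd+:2](<-[P:5](c1ccccc1)(C)C)(<-[OH:3][B-:1]1(OCCO1)[c:4]1ccc(cc1)F)[c:6]1n(-c2ccccc2)nc(c1/C=N/n1c(c(C#N)c(cc1C)C)=O)C>>[Pd:2]([c:6]1c(c(nn1-c1ccccc1)C)/C=N/n1c(=O)c(c(cc1C)C)C#N)(<-[OH:3][B:1]1OCCO1)(<-[P:5](C)(C)c1ccccc1)[c:4]1ccc(cc1)F`. The bond Pd2-C4 is completed, and C4-B1 is lost. The drawing shows a transmetalation from a bound boronate. On Pd2, which carries the positive charge, we read the pyrazole carbon C6, the hydroxyl oxygen O3 and P5; P5 belongs to dimethylphenylphosphine. On B1, which carries the negative charge, we read O3, the fluorophenyl carbon C4 and the oxygens of the glycol ring. The drawing leaves it out, but C4 bridges B1 and Pd2 from the start. A neural network potential named OrbMol v2 gave geometries and energies.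

The forecaster saw C4 already leaning into the open site opposite P5, and judged the step to be mainly a slide within the ring of Pd2, O3, B1 and C4, with little large-scale motion. The start looked like a charge-separated pair, a cationic metal against an anionic boron, and moving the aryl group to palladium cancelled that separation, which the forecaster took as a strong driving force. The para fluorine seemed to cost little nucleophilicity, the glycol ester made boron a good neutral leaving fragment, and O3 stayed on palladium as a dative donor, still bonded to the newly neutral boron. Against this the forecaster weighed the strained ring and the need to place C4 opposite a strong donor, which slowed the process a little, while C6 lay opposite O3 and the bulky pyrazolyl arm stayed remote from C4. The forecaster therefore settled on a modest barrier. With the ipso carbon already attached, the saddle point was placed fairly early to midway, the distance from Pd2 to C4 already near its final value and the distance from C4 to B1 only partly stretched.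

Now we turn to the calculation, energies first. The scale is gas-phase electronic energy, from the starting minimum. The path takes a climb of 10.3 kcal/mol to the saddle point. The path began from one initial conformer. The guess of 11.0 kcal/mol for the barrier came out 0.7 kcal/mol too high. Across the whole step, end minus start is -0.5 kcal/mol, too little to call one the lower. At this level, the driving force is weaker than the forecaster expected. The potential mimics ωB97M-V/def2-TZVPD.

Now we take out the ruler. Pd2-C4 moves from 2.31 Å in the first minimum to 2.13 Å in the transition state and to 2.05 Å in the second minimum. For the forming bond at the saddle point the guess stood at 2.20 Å, 0.07 Å too long. C4-B1 is 1.65 Å in the first minimum and 2.03 Å at the saddle point. On the breaking bond at the transition state the forecaster named 1.90 Å, which is 0.13 Å too short. We keep the remaining geometry on the board too. Around Pd2, C4 faces P5 and O3 faces C6 in the transition structure. The angle P5-Pd2-C4 is 175° at the transition state and 172° in the second minimum. The sum of the three oxygen-boron-oxygen angles at B1 goes from 327° in the first minimum to 343° in the transition state and to 360° in the second minimum. In the first minimum Pd2-O3 is 2.10 Å, at the saddle point 2.13 Å. The angle Pd2-C4-B1 is 85° in the first minimum and 77° in the transition state. Pd2-C6 goes from 1.96 Å in the first minimum to 1.96 Å at the saddle point and to 1.95 Å in the second minimum. This is a single step of the cycle, from a complex taken as already formed.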